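Pair to keep side by side: the acetyl member, `CC(=O)[C:9](C)([CH3:6])[Se@:1](C)=[O:8]>>CC(=O)[C:9](C)=[CH2:6].C[Se:1][OH:8]`, and the phenyl member, `C[Se@:1](=[O:8])[C:9](C)(c1ccccc1)[CH3:6]>>C[Se:1][OH:8].C[C:9](c1ccccc1)=[CH2:6]`.

Taken from left to right as drawn, the one reaction is a selenoxide syn elimination and so is the other.

The single change: the group on C9 is acetyl in the acetyl member and phenyl in the phenyl member. Each left-hand side is one molecule, a selenoxide. Its Se1 carries O8, a methyl group and C9. C9 carries Se1, the changed group and two methyl groups, and one of those methyl groups is C6, with H6 among its hydrogens. Each right-hand side is two separate molecules. One is the selenium product, identical in both members, with the former H6 on O8 and O8 on Se1. The other is an alkene built on C6 and C9, and this one carries the changed group.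

For both members, the right-hand side has a new H6-O8 bond. H6-C6 breaks, and C9-Se1 breaks. As drawn, C6-C9 rises to a double bond, and Se1-O8 drops to a single bond.

The changed group sits directly on C9, one of the atoms whose bonds change, on both sides. On the left it shares C9 with Se1 and C6, with O8 and H6 further off. On the right it stands on the alkene carbon C9, at the double bond to C6.

Lower means further towards the negative; at 1.0 kcal/mol or less apart, two reaction energies are too close to call; what is compared throughout is the electronic reaction energy in the gas phase; right-hand side less left-hand side, taken between the separate, relaxed molecules of the two sides: that is either member's reaction energy; the four numbers rest on the structures optimised at B3LYP-D3(BJ)/def2-SVP.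

The acetyl member's reaction energy at B3LYP-D3(BJ)/def2-SVP amounts to 4.6 kcal/mol, the phenyl member's to 3.3 kcal/mol: the phenyl member is lower in reaction energy by 1.3 kcal/mol.

At ωB97M-V/def2-TZVP the reaction energy of the acetyl member is 2.6 kcal/mol and that of the phenyl member 2.6 kcal/mol, one and the same value to the tenth: no lower member is named.

Run the phenyl member's reaction forwards and the acetyl member's backwards, on paper: the energy of that exchange is the phenyl member's reaction energy less the acetyl member's.

Putting ωB97M-V/def2-TZVP in place of B3LYP-D3(BJ)/def2-SVP shifts the acetyl member's reaction energy by -2.0 kcal/mol and the phenyl member's by -0.7 kcal/mol; with its sign, the difference is -1.3 kcal/mol before and 0.0 kcal/mol after the change, 1.3 kcal/mol apart.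

In this class, where 60 pairs of 61 reactions are counted, the median shift of a reaction energy is 0.5 kcal/mol in size, the median change of a difference 0.6 kcal/mol; eight in ten differences change by 1.5 kcal/mol or less; for the 45 pairs that can be ranked at B3LYP-D3(BJ)/def2-SVP, the ranking at ωB97M-V/def2-TZVP is the same in 36, reversed in none and too close to call in 9; this pair is part of that count.

For one more pair from the class, the difference at B3LYP-D3(BJ)/def2-SVP serves as the estimate at ωB97M-V/def2-TZVP, to within 1.5 kcal/mol eight times out of ten; of the 45 ranked pairs the ranking survives in 36; in this class one reaction energy alone shifts no more than a difference changes: 0.5 kcal/mol against 0.6 kcal/mol in the median; the 1.5 kcal/mol reflects how the differences scatter, not how accurate either level is.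

Held against that rule, this pair's difference changes by 1.3 kcal/mol, within the rule's 1.5 kcal/mol; at B3LYP-D3(BJ)/def2-SVP the lower reaction energy belongs to the phenyl member; at ωB97M-V/def2-TZVP the call is too close.

How often such an estimate holds was counted on some computed cases of the class; for further cases it may hold less often.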